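The forecaster thought first of a shift of the ethyl group from nitrogen to oxygen. In the reactant `C[C:2](=O)[N@H+:7]([O-:5])[CH2:6]C` the nitrogen N7 carries a hydrogen, the acetyl carbon C2, the ethyl carbon C6 and the oxygen O5. N7 is drawn with a formal positive charge and O5 with a formal negative one. In the product `C[C:2](=O)[NH:7][O:5][CH2:6]C` the ethyl group stands on O5 and no formal charges are drawn. C6-N7 breaks and C6-O5 forms.

What would the saddle point look like? The forecaster pictured C6 bridged between N7 and O5. It reasoned that the nitrogen-oxygen bond would force the two partial bonds to C6 to be roughly equal, and that both would be stretched beyond single-bond values.

How high would the climb be? The forecaster reasoned that the acetyl group could take up electron density from N7 while C6 departs, and that the negatively charged O5 should attack C6 readily. It thought, on the other side, that the carbon-nitrogen bond would have to be partly broken while the carbon-oxygen bond was still weak. The forecaster concluded that the step would be costly despite its driving force.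

Where on the path would the saddle point lie? The forecaster judged that breaking and forming would be balanced in a bridged shift, and that the driving force would tilt the structure only a little toward the reactant side. Its guess was a central transition state.

Now the geometry of the calculation. The bond that breaks starts from a C6-N7 distance of 1.52 Å at the reactant end of the path, and the optimised saddle point has a C6-N7 distance of 1.87 Å at the transition state. The forecast of 2.05 Å for C6-N7 was 0.18 Å too long.

The bond that forms is the next to ask about. At the same saddle point the calculation finds a C6-O5 distance of 1.93 Å, and the path ends with a C6-O5 distance of 1.43 Å at the product end of the path. On this length, the blind forecast of 2.05 Å for C6-O5 at the transition state was 0.12 Å too long, which counts as a hit.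

How far have the two bonds come? A convention is needed here: by bond order is meant the Wiberg bond order in the IAO basis, by charge the IAO charge, at B3LYP-D3(BJ)/def2-SVP. The saddle point shows a C6-N7 bond order of 0.44 at the transition state and a C6-O5 bond order of 0.35. Counted as progress, the two forming and breaking bonds have made 41% of their change in bond order on average. As for the place of the saddle point on the path, the blind forecast that the transition state would be central holds: the transition state is central.

What remains is the energy. For all that comes now, the level is ωB97M-V/def2-TZVP//B3LYP-D3(BJ)/def2-SVP in the gas phase and the energies are given in electronic energy, unless something else is named; a barrier is counted from the minimum at the reactant end of the path. The two ends of the path are separated by a reaction energy of -23.7 kcal/mol in electronic energy between the minima at the two ends of the path at ωB97M-V/def2-TZVP//B3LYP-D3(BJ)/def2-SVP in the gas phase. Two further functionals were applied to the same geometries: one gives a barrier in electronic energy above the minimum at the reactant end of the path at B3LYP-D3(BJ)/def2-SVP in the gas phase that comes to 51.6 kcal/mol. Another gives a barrier in electronic energy above the minimum at the reactant end of the path at M06-2X/def2-TZVP//B3LYP-D3(BJ)/def2-SVP in the gas phase that comes to 56.8 kcal/mol. The shift of C6 has a barrier in electronic energy above the minimum at the reactant end of the path at ωB97M-V/def2-TZVP//B3LYP-D3(BJ)/def2-SVP in the gas phase that comes to 54.5 kcal/mol. The blind forecast of 36.0 kcal/mol for the barrier in electronic energy above the minimum at the reactant end of the path at ωB97M-V/def2-TZVP//B3LYP-D3(BJ)/def2-SVP in the gas phase was 18.5 kcal/mol too low.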